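`C=C/[CH:4]=[CH:9]\[CH:5]=[CH:6]/[CH2:3]C1CCC1>>C=C[CH2:4]/[CH:9]=[CH:5]\[CH:6]=[CH:3]\C1CCC1`

`C=C/[CH:4]=[CH:9]\[CH:5]=[CH:6]/[CH2:3]c1cc(F)cc(F)c1>>C=C[CH2:4]/[CH:9]=[CH:5]\[CH:6]=[CH:3]\c1cc(F)cc(F)c1`

Taken from left to right as drawn, each of the two reactions is a [1,5]-sigmatropic hydrogen shift.

In the cyclobutyl member and the 3,5-difluorophenyl member alike, a chain of five carbon atoms runs through C4, C9, C5, C6 and C3, with a vinyl group bonded to C4 at one end and the varied group bonded to C3 at the other. The left-hand side of each reaction is an open-chain triene: C4 and C9 are joined by a double bond, as are C5 and C6, and C3 is a saturated carbon that carries H3, a second hydrogen and the varied group. The right-hand side is an isomer of that triene. On going from the left-hand to the right-hand side as drawn, the new bond H3-C4 forms and H3-C3 breaks. C5-C9 and C3-C6 each rise to a double bond, and C9-C4 and C6-C5 each drop to a single bond. C4 is thus the saturated carbon of the right-hand side.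

The members differ in one group. The cyclobutyl group is a saturated four-membered carbon ring. The 3,5-difluorophenyl group is a six-membered ring of carbon atoms bearing two fluorine atoms, each meta to the point of attachment. Each group is bonded through one ring carbon to C3 on both sides of its reaction. It therefore stands directly on an atom whose bonds change, and four bonds from C4.

A reaction energy is, for both members, the difference between the reactant and the product, each at its lowest located minimum, left-hand side subtracted from right-hand side; the same structures, optimised at B3LYP-D3(BJ)/def2-SVP, are used for both kinds of energy, and the harmonic frequencies come from that level; two reaction energies within 1.0 kcal/mol of each other are too close to call; otherwise the more negative one is named as the lower; the four reaction energies are computed at B3LYP-D3(BJ)/def2-SVP for the gas phase; free energy is meant at 298.15 K, with each molecule as an ideal gas at 1 atm.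

Taken in electronic energy, the reaction energy is 4.9 kcal/mol in the cyclobutyl member's case and 1.0 kcal/mol in the 3,5-difluorophenyl member's; the 3,5-difluorophenyl member's reaction energy is the lower of the two, by 3.9 kcal/mol.

The cyclobutyl member has a reaction energy of 4.0 kcal/mol in free energy, the 3,5-difluorophenyl member one of 0.6 kcal/mol; the two differ by 3.4 kcal/mol, with the 3,5-difluorophenyl member the lower.

Subtracting the cyclobutyl member's reaction energy from the 3,5-difluorophenyl member's gives the energy of a formal exchange: the 3,5-difluorophenyl member's reaction forwards, the cyclobutyl member's backwards.

From electronic energy to free energy, -0.9 kcal/mol is the shift of the cyclobutyl member's reaction energy and -0.4 kcal/mol that of the 3,5-difluorophenyl member's; that takes the difference from -3.9 kcal/mol to -3.4 kcal/mol: a change of 0.5 kcal/mol.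

For this class the count runs over 206 pairs, which draw on 137 reactions: a pair's difference changes by a median of 0.4 kcal/mol, against 0.4 kcal/mol for a reaction energy alone, both as sizes; in eight pairs out of ten the change is 0.8 kcal/mol or less; 120 pairs can be ranked in electronic energy, and in free energy the ranking is unchanged in 101, reversed in none and lost, as too close, in 19; the pairs counted for the class include this pair.

In the case of one more pair from this class, take the difference as it stands in electronic energy and use that value in free energy: eight pairs out of ten stay within 0.8 kcal/mol; the lower member stays the lower in 101 of 120 pairs that can be ranked; here the difference is no steadier than a single reaction energy, whose median shift is 0.4 kcal/mol against 0.4 kcal/mol; the 0.8 kcal/mol reflects how the differences scatter, not how accurate the harmonic treatment is.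

This pair: a change of 0.5 kcal/mol in the difference, within the 0.8 kcal/mol that covers eight pairs in ten; the ranking is the same both times: the 3,5-difluorophenyl member lies lower in electronic energy and in free energy.

How often such an estimate holds was counted on some computed cases of the class; for further cases it may hold less often.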